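`C=[C:3](C)[CH:2]=O.N/[CH:7]=[CH:4]\N`

How high is the barrier when this aldehyde meets this diamine, and which bonds change?

The bonds change in a ring of four reacting atoms at the saddle point, C2, C3, C4 and C7, and the reaction that passes through it is `C=[C:3](C)[CH:2]=O.N/[CH:7]=[CH:4]\N>>C=[C:3](C)[C@@H:7](N)[C@@H:4](N)[CH:2]=O`.

In this step, as in every member of its class, two carbon-carbon bonds form, a carbon-carbon bond breaks and a carbon-carbon double bond becomes a single bond; the members are steps that start from two molecules, all from a public data set and recomputed here.

For the class it counts which bonds change and which of them share an atom, nothing else in the molecules; no member has more than 10 non-hydrogen atoms.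

Take the two molecules one at a time. In the aldehyde, the formyl carbon C2 carries its oxygen and one hydrogen and is bonded to C3. C3 bears a methyl group and, through a double bond, a methylene group. In the diamine, C4 and C7 are joined by a double bond, and each of them carries one amino group and one hydrogen.

Now the changes. C3-C2 breaks. C3-C7 forms, C2-C4 forms, and C4-C7 drops to a single bond. The product is an open chain with two new carbon-carbon bonds: C3 now bears C7 where it bore the formyl carbon, and C4 now bears the formyl group beside its amino group and hydrogen. As drawn, C4 and C7 are both stereocentres.

The two barriers told here count from the separated molecules; in this class two molecules meet at the saddle point; all at B3LYP-D3(BJ)/def2-SVP in the gas phase, the geometries and harmonic frequencies too. At absolute zero the vibrations still hold energy, the zero-point energy; its change up to the saddle point corrects the electronic barrier. This step's barrier is 43.3 kcal/mol in electronic energy and 44.5 kcal/mol with zero-point energy: a correction of +1.2 kcal/mol. In the 186 steps counted for this class the median correction is +0.9 kcal/mol, four in five from +0.1 kcal/mol to +1.5 kcal/mol; this step's correction lies inside that range. The rule to carry over: electronic barrier plus 0.9 kcal/mol gives the barrier with zero-point energy, within 0.8 kcal/mol for at least four in five counted steps. Tried on this step: 43.3 kcal/mol and 0.9 kcal/mol add up to 44.2 kcal/mol; the calculation gives 44.5 kcal/mol: 0.3 kcal/mol off, inside the margin.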